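`FC(F)[C:9](=[O:5])[CH2:4][B:2]1OCCCO1`

Start with what is drawn around the reacting atoms. C9 carries the difluoromethyl group and a double bond to O5. C4, the methylene carbon next to it, links C9 to B2. B2 sits in a six-membered ring and is bonded to two ring oxygens. Here is the whole step as drawn: `FC(F)[C:9](=[O:5])[CH2:4][B:2]1OCCCO1>>FC(F)[C:9]([O:5][B:2]1OCCCO1)=[CH2:4]`. Which bonds have to change? B2-O5 forms and B2-C4 breaks, C9-O5 drops to a single bond, and C4-C9 rises to a double bond. As drawn, from left to right, this step is a 1,3-shift of boron from carbon to oxygen in an alpha-boryl ketone.

Now, what would you expect from these structures alone? The forecaster reasoned that the empty orbital on boron would pull the lone pair of O5 toward B2. It reasoned that the B2-O5 bond would build up while the B2-C4 bond stayed largely intact. The forecaster expected B2-C4 to weaken only as boron became four-coordinate, and it expected the C4-C9 double bond to develop then. B2-O5 should therefore form earlier than B2-C4 breaks, in a single stage. The forecaster thought the two ring oxygens would make boron a reluctant acceptor and would raise the cost of that first contact. It thought the difluoromethyl group on C9 would strengthen the driving force. The forecaster concluded that a clearly exothermic step with a reluctant acceptor would put the transition state roughly midway. The forecaster inferred a figure for the barrier from the same two groups.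

Now to the calculation. The setting, unless another is named: electronic energy, B3LYP-D3(BJ)/def2-SVP, the gas phase, with a barrier measured from the minimum at the reactant end of the path. Bond orders are Wiberg bond orders in the IAO basis and charges are IAO charges.

Where does the transition state lie? The transition state comes at 48% of the stretch of the path in which the bonds change. Keep your eye on B2, O5 and C4 at that point: 48% of the way along the stretch of the path in which the bonds change, the electronic energy at B3LYP-D3(BJ)/def2-SVP in the gas phase lies 33.2 kcal/mol above the minimum at the reactant end of the path; B2-O5 measures 1.63 Å (bond order 0.59), B2-C4 measures 1.84 Å (0.55). The blind forecast that the transition state would be central holds: the two forming and breaking bonds have made 48% of their change in bond order at the transition state, on average: by that measure (under 40% early, over 60% late) it is central; where it lies on the way, in per cent of the stretch, is another measure.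

How high is the climb? The calculation gives a 31.8 kcal/mol barrier above the minimum at the reactant end of the path, in electronic energy at ωB97M-V/def2-TZVP//B3LYP-D3(BJ)/def2-SVP in the gas phase. On the path itself you find a 33.2 kcal/mol barrier above the minimum at the reactant end of the path, in electronic energy at B3LYP-D3(BJ)/def2-SVP in the gas phase. The blind forecast of 26.0 kcal/mol for the barrier in electronic energy above the minimum at the reactant end of the path at B3LYP-D3(BJ)/def2-SVP in the gas phase lies 7.2 kcal/mol under the calculated value.

Do the two bonds at boron change together or one after the other? The blind forecast that B2-O5 would change before B2-C4 along the path has the numbers leaning for it: the bond orders at the transition state put B2-O5 ahead, though the lead is not wide enough on every measure for a firm call. And how many stages does the path have? The forecast that the path would run in one stage holds: along the path the bonds change in one stage.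

Turn now to B2-O5 and B2-C4 once more: 76% of the way along the stretch of the path in which the bonds change, the electronic energy at B3LYP-D3(BJ)/def2-SVP in the gas phase lies 8.7 kcal/mol above the minimum at the reactant end of the path; B2-O5 measures 1.42 Å (bond order 0.89), B2-C4 measures 2.32 Å (0.07). From the point at 76% of that stretch the energy has 21.9 kcal/mol yet to fall to the minimum at the product end of the path. For the whole step you get a reaction energy that comes to -13.2 kcal/mol between the minima at the two ends of the path, in electronic energy at B3LYP-D3(BJ)/def2-SVP in the gas phase.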